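Bonds first, by atom label, read off this drawing: `COC(=O)[C:5]1=[C:8](C(OC)OC)[C@H:1]2O[C@@H:2]1[CH:9]=[CH:7]2>>COC(=O)[C:5]#[C:8]C(OC)OC.o1[cH:1][cH:7][cH:9][cH:2]1`. As drawn, from left to right, this step is a retro-Diels-Alder loss of an alkyne from a 7-oxanorbornadiene to a furan. C1-C8 and C2-C5 break. No two atoms that stand unbonded on the left become bonded on the right, so what is new on the product side is new in bond order alone. C5-C8, drawn as a double bond on the left, rises to a triple bond. C1-C7 rises to a double bond, C9-C2 rises to a double bond, and C7-C9 drops to a single bond.

The left side is one bicycle: a six-membered carbocycle with one oxygen bridge across it. That oxygen links the bridgeheads C1 and C2, each of which carries one hydrogen and is a stereocentre as drawn. The right side is two molecules. One is the alkyne, with C5 and C8 as its triple-bonded carbons. The other is furan, a five-membered ring with one oxygen. Its four carbons are C1, C7, C9 and C2, in that sequence round the ring, and the oxygen closes the ring between C1 and C2. Of the breaking bonds, C1-C8 ends at C8, which carries the dimethoxymethyl group, and C2-C5 ends at C5, which carries the methyl ester group. C7 and C9 each carry one hydrogen.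

Throughout this class one molecule becomes two; a single level serves throughout, B3LYP-D3(BJ)/def2-SVP in the gas phase, for geometries and harmonic frequencies too; each reaction energy is the difference between the separate, relaxed molecules of the two sides: what the product side has, less what the reactant side has; each species counts as an ideal gas at 1 atm, 298.15 K. A correction of -17.8 kcal/mol leads from this step's reaction energy of 23.0 kcal/mol in electronic energy to 5.2 kcal/mol in free energy. -15.6 kcal/mol is the entropy term by itself: splitting one molecule into two trades vibration for translation and rotation; the rest of the correction, -2.2 kcal/mol, is zero-point energy and thermal enthalpy. Over all 8,144 computed steps in which one molecule becomes two, whatever their class, none larger than 24 non-hydrogen atoms, the median of the corrections is -15.1 kcal/mol and four in five fall between -17.1 kcal/mol and -13.3 kcal/mol; a step of an unknown class can go by this: take 15.1 kcal/mol off its electronic reaction energy, give or take 2.0 kcal/mol. That margin comes from the steps counted, most of which lose a small molecule, and does not hold for every class: many steps that split a molecule take off about 18 kcal/mol. Among 242 counted steps of this class the median correction is -15.6 kcal/mol; -17.3 kcal/mol to -14.8 kcal/mol holds four in five; this step lies under that range. To estimate the reaction energy in free energy of a further step of this class, take 15.6 kcal/mol off its electronic reaction energy and allow 1.7 kcal/mol (how far that range reaches from its median); it is the correction's spread that the margin measures: how accurate the reaction energy is at this level is another matter. Worked on this step, the rule by the count of molecules gives 7.9 kcal/mol; computed: 5.2 kcal/mol; 2.7 kcal/mol apart, outside the count's margin of 2.0 kcal/mol. With the class known, 23.0 kcal/mol less 15.6 kcal/mol comes to 7.4 kcal/mol, which leaves 2.2 kcal/mol to the computed 5.2 kcal/mol, outside the class's margin of 1.7 kcal/mol; here the class's rule comes nearer.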